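Exam question: how high is the barrier for the addition of `C/[N:6]=[N+:7](/C)[O-:5]` to `[CH2:8]=[CH:3]C(=O)OC`, and what happens to that number from one kind of energy to the next?

Two bonds have to be made, N6-C3 and O5-C8, and no bond is cut outright. In the same step N6-N7 drops to a single bond, and C3-C8 drops to a single bond. In the drawn reactant, N7 carries a methyl group, the oxygen O5 and the positive formal charge, O5 carries the negative formal charge, and N6 carries the second methyl group. In the other reactant, C3 bears the ester group and C8 is the methylene end. The nitrogen N6 therefore ends up on the carbon with the ester group, and the oxygen ends up on the methylene end. The product `COC(=O)[C@@H:3]1[CH2:8][O:5][N:7](C)[N:6]1C` contains a ring of five atoms, running through C3, N6, N7, O5 and C8.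

How high does the saddle point lie above the two starting molecules? Which number belongs to which kind of energy? Where does the standard state enter?

Barriers are counted from the separated molecules; unless something else is named they are given in electronic energy, in the gas phase, at ωB97M-V/def2-TZVP//B3LYP-D3(BJ)/def2-SVP. At the saddle point the reacting atoms form a ring of five atoms, and the saddle's shape is endo, with the ester carbonyl group s-cis to the reacting C3-C8 double bond. The starting figure for this saddle point is a barrier in electronic energy above the separated molecules at ωB97M-V/def2-TZVP//B3LYP-D3(BJ)/def2-SVP in the gas phase that comes to 23.6 kcal/mol.

The zero-point term is the next entry on the ladder. With it, the calculation arrives at a barrier in electronic energy with zero-point energy above the separated molecules at ωB97M-V/def2-TZVP//B3LYP-D3(BJ)/def2-SVP in the gas phase that comes to 25.2 kcal/mol. Going from electronic energy to electronic energy with zero-point energy at B3LYP-D3(BJ)/def2-SVP in the gas phase raises the barrier, counted from the separated molecules, by 1.6 kcal/mol.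

Enthalpy is the next rung, and here the ladder continues with a barrier in enthalpy above the separated molecules at ωB97M-V/def2-TZVP//B3LYP-D3(BJ)/def2-SVP in the gas phase that comes to 24.4 kcal/mol. Going from electronic energy to enthalpy at B3LYP-D3(BJ)/def2-SVP in the gas phase moves the barrier, counted from the separated molecules, by 0.8 kcal/mol, which counts as about the same.

Free energy comes next, and its value for this saddle point is a barrier in free energy (harmonic, 1 atm) above the separated molecules at ωB97M-V/def2-TZVP//B3LYP-D3(BJ)/def2-SVP in the gas phase that comes to 38.6 kcal/mol. Going from electronic energy to free energy (harmonic, 1 atm) at B3LYP-D3(BJ)/def2-SVP in the gas phase raises the barrier, counted from the separated molecules, by 15.0 kcal/mol.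

The soft vibrations can also be treated differently: in the scheme after Grimme, the entropy of each vibration lies between that of a harmonic oscillator and that of a free rotor, the softer the vibration the closer to the rotor, while zero-point energy and enthalpy stay harmonic. That scheme leads to a barrier in free energy (low modes after Grimme, 1 atm) above the separated molecules at ωB97M-V/def2-TZVP//B3LYP-D3(BJ)/def2-SVP in the gas phase that comes to 39.0 kcal/mol. Going from electronic energy to free energy (low modes after Grimme, 1 atm) at B3LYP-D3(BJ)/def2-SVP in the gas phase raises the barrier, counted from the separated molecules, by 15.4 kcal/mol.

The remaining choice is the standard state, and it enters both treatments of the vibrations. The calculation now lands on a barrier in free energy (harmonic, 1 M) above the separated molecules at ωB97M-V/def2-TZVP//B3LYP-D3(BJ)/def2-SVP in the gas phase that comes to 36.7 kcal/mol. Going from electronic energy to free energy (harmonic, 1 M) at B3LYP-D3(BJ)/def2-SVP in the gas phase raises the barrier, counted from the separated molecules, by 13.1 kcal/mol. With the soft vibrations handled as described above, the corresponding entry is a barrier in free energy (low modes after Grimme, 1 M) above the separated molecules at ωB97M-V/def2-TZVP//B3LYP-D3(BJ)/def2-SVP in the gas phase that comes to 37.1 kcal/mol. Going from electronic energy to free energy (low modes after Grimme, 1 M) at B3LYP-D3(BJ)/def2-SVP in the gas phase raises the barrier, counted from the separated molecules, by 13.5 kcal/mol.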